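Which bonds change in the step `COC(OC)[C-:7]([CH:2]=[CH2:1])[N+:4](C)=[CH2:3]>>COC(OC)[C:7]1=[CH:2][CH2:1][CH2:3][N:4]1C`, and how does its computed barrier stand beside those of steps of the same class?

The reactant is `[CH2:1]=[CH:2][C-:7](C(OC)OC)[N+:4](=[CH2:3])C`. C7 bears the formal negative charge and three neighbours: the carbon of a dimethoxymethyl group, the inner vinyl carbon C2, and the nitrogen N4. The two methoxy groups stand on that acetal carbon, next to C7, and it carries one hydrogen. N4 bears the formal positive charge and a methyl group, and it is double-bonded to the methylene carbon C3. The vinyl group ends in a second methylene carbon, C1, and C2 bears one hydrogen. The drawn chain runs C1, C2, C7, N4, C3, so its two ends are the methylene carbons C1 and C3.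

As drawn, from left to right, this step is a 1,5-electrocyclisation of a C-vinyl azomethine ylide.

Four bonds change, and none of them breaks. C3-C1 forms, joining the two ends of the chain. C2-C1 drops to a single bond. N4-C3 drops to a single bond. C7-C2 rises to a double bond. No hydrogen shifts in the drawing: each of the four carbons C1, C2, C3 and C7 bears the same number of hydrogens on both sides of the arrow. The dimethoxymethyl group and the methyl group on N4 stay where they are, attached to the same atoms.

The product `COC(OC)[C:7]1=[CH:2][CH2:1][CH2:3][N:4]1C` is new in its five-membered ring, which holds one nitrogen and four carbons. It has no formal charges, N4 is a neutral ring nitrogen, and the ring double bond lies at C7, which bears the dimethoxymethyl group.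

Electronic energies in the gas phase, barriers from the reactant at its lowest located minimum; both levels on geometries from B3LYP-D3(BJ)/def2-SVP.

From B3LYP-D3(BJ)/def2-SVP to B3LYP-D3(BJ)/def2-TZVP this step's barrier goes from 11.4 kcal/mol to 11.7 kcal/mol: by +0.3 kcal/mol.

Over 49 steps of the class, computed alike, that change has a median of +0.5 kcal/mol; its middle eight tenths run from +0.3 kcal/mol to +1.0 kcal/mol: this step lies at the lower edge of that span.

Between B3LYP-D3(BJ)/def2-SVP and B3LYP-D3(BJ)/def2-TZVP the class's median move is small, +0.5 kcal/mol: on a next step of this class computed alike it is the allowance that counts: 0.5 kcal/mol around the barrier at B3LYP-D3(BJ)/def2-SVP with the median added, as in eight of ten or more of these steps.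

For this step too the sum came within the allowance: 11.9 kcal/mol, 0.2 kcal/mol from its barrier at B3LYP-D3(BJ)/def2-TZVP; taken as it is, the barrier at B3LYP-D3(BJ)/def2-SVP misses that at B3LYP-D3(BJ)/def2-TZVP by 0.3 kcal/mol; this step is itself among the 49 steps counted.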